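Let us start with what the drawing shows. The diene `C/[CH:5]=[CH:4]/[CH:8]=[CH:2]/OC(C)=O` has four reacting carbons in a row, C2, C8, C4 and C5. C2 carries the oxygen of the acetate ester group, and C5 carries a methyl group. The alkyne `[CH:3]#[C:9]C#N` has a cyano group on C9 and a hydrogen on C3. In the product `CC(=O)O[C@H:2]1[CH:8]=[CH:4][C@@H:5](C)[C:9](C#N)=[CH:3]1` the bonds C5-C9 and C2-C3 are new bonds. C4-C8 rises to a double bond, while C5-C4 and C8-C2 each drop to a single bond and C3-C9 drops from a triple to a double bond. The ring carbon with the methyl group stands next to the one with the cyano group.

What would one say without a computer? The forecaster reasoned that the ester oxygen pushes electron density into the diene and that the cyano group is a strong acceptor on the alkyne. It reasoned that the better pairing would put the oxygen-bearing end next to the cyano-bearing carbon. The barrier of this pairing should therefore lie somewhat above that of the other one, with some extra cost expected where the methyl-bearing carbon meets C9. For the reaction energy the forecaster argued that trading down a triple bond should release more than an alkene would.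

Now we need a convention: what follows is electronic energy at ωB97M-V/def2-TZVP on geometries from B3LYP-D3(BJ)/def2-SVP in the gas phase wherever nothing else is named, with each barrier counted from the separated molecules. For the saddle point, with its ring of six reacting atoms, the calculation gives a barrier in electronic energy above the separated molecules at ωB97M-V/def2-TZVP//B3LYP-D3(BJ)/def2-SVP in the gas phase that comes to 17.9 kcal/mol. On that height, the blind forecast of 22.0 kcal/mol for the barrier in electronic energy above the separated molecules at ωB97M-V/def2-TZVP//B3LYP-D3(BJ)/def2-SVP in the gas phase was 4.1 kcal/mol too high. The product side shows a reaction energy in electronic energy between the separate, relaxed molecules of the two sides at ωB97M-V/def2-TZVP//B3LYP-D3(BJ)/def2-SVP in the gas phase that comes to -65.3 kcal/mol. The blind forecast of -46.0 kcal/mol for the reaction energy in electronic energy between the separate, relaxed molecules of the two sides at ωB97M-V/def2-TZVP//B3LYP-D3(BJ)/def2-SVP in the gas phase was 19.3 kcal/mol too high.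

That was one number for the barrier, and we can write several beside it. We walk through the kinds of energy. With the vibrations at their lowest level, going from electronic energy to electronic energy with zero-point energy at B3LYP-D3(BJ)/def2-SVP in the gas phase moves the barrier, counted from the separated molecules, by 0.9 kcal/mol, which counts as about the same. One step on, going from electronic energy to enthalpy at B3LYP-D3(BJ)/def2-SVP in the gas phase moves the barrier, counted from the separated molecules, by 0.1 kcal/mol, which counts as about the same. Then comes the free energy, where we find a barrier in free energy (harmonic, 1 atm) above the separated molecules at ωB97M-V/def2-TZVP//B3LYP-D3(BJ)/def2-SVP in the gas phase that comes to 30.5 kcal/mol. Treating the low modes differently, we get a barrier in free energy (low modes after Grimme, 1 atm) above the separated molecules at ωB97M-V/def2-TZVP//B3LYP-D3(BJ)/def2-SVP in the gas phase that comes to 30.9 kcal/mol. The standard state of a free energy fixes the concentration or pressure at which every species is counted, and for dissolved species the usual choice is one mole per litre. With that choice we write a barrier in free energy (harmonic, 1 M) above the separated molecules at ωB97M-V/def2-TZVP//B3LYP-D3(BJ)/def2-SVP in the gas phase that comes to 28.6 kcal/mol.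

The other question is where the count starts. The two partners can form a complex on the way to the saddle point, and from there the climb is a barrier in electronic energy above the complex of the two partners at ωB97M-V/def2-TZVP//B3LYP-D3(BJ)/def2-SVP in the gas phase that comes to 20.7 kcal/mol. In free energy the same zero leaves us with a barrier in free energy (harmonic, 1 atm) above the complex of the two partners at ωB97M-V/def2-TZVP//B3LYP-D3(BJ)/def2-SVP in the gas phase that comes to 23.8 kcal/mol. As for the distance between the two zeros on the geometry's own level, counted from the complex of the two partners the barrier in electronic energy at B3LYP-D3(BJ)/def2-SVP in the gas phase is 5.4 kcal/mol higher than counted from the separated molecules. One caution: in a basis of this size each partner borrows the other's basis functions once the two are close, which lowers the complex and the transition state by a few kcal/mol against the separated molecules (basis-set superposition).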